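The forecaster could see the two drawn structures, the list of bonds that change, the method and the medium; it could see no energy, no length and no bond order from the calculation. The reactant `O=[C:4]=[C:3](O)[CH:2]=[CH2:8]` is an open chain in which C8 is joined to C2, C2 to C3 and C3 to C4, with a hydroxy group on C3 and an oxygen atom doubly bonded to C4. The product `O=[C:4]1[C:3](O)=[CH:2][CH2:8]1` is a ring of four carbon atoms. Reading one drawing against the other, C8-C4 forms, C3-C4 drops to a single bond, C3-C2 rises to a double bond, and C2-C8 drops to a single bond. Nothing is marked as breaking.

The forecaster reasoned that the closure should be helped by a receptive carbon at C4 and that no sigma bond would have to be given up. It reasoned also that the small ring of the product should keep the barrier above that of a closure to a roomier ring. The hydroxy group on C3 was expected to bring the barrier down somewhat. For the geometry, the forecaster pictured a terminal methylene group that would have to pivot toward C4, so that the new contact should still be clearly longer than a finished ring bond. The forecaster judged the reaction to be mildly downhill and mainly a reshuffling of pi electrons, so the transition state was expected to lie about midway along the path.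

Now the calculation. On the convention of the energies, barriers are counted from the minimum at the reactant end of the path; unless something else is named they are given in electronic energy, in the gas phase, at ωB97M-V/def2-TZVP//B3LYP-D3(BJ)/def2-SVP. The climb from the open chain to the saddle point, where the reacting atoms form a ring of four atoms, comes out as a 21.6 kcal/mol barrier in electronic energy above the minimum at the reactant end of the path at ωB97M-V/def2-TZVP//B3LYP-D3(BJ)/def2-SVP in the gas phase. The blind forecast of 23.0 kcal/mol for the barrier in electronic energy above the minimum at the reactant end of the path at ωB97M-V/def2-TZVP//B3LYP-D3(BJ)/def2-SVP in the gas phase came out 1.4 kcal/mol too high, which counts as a hit. Across the whole step the calculation finds a reaction energy of -11.9 kcal/mol in electronic energy between the minima at the two ends of the path at ωB97M-V/def2-TZVP//B3LYP-D3(BJ)/def2-SVP in the gas phase.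

The geometry of the closing contact is the next question. The optimised saddle point has C8-C4 at 2.18 Å at the transition state, and the closed ring has C8-C4 at 1.56 Å at the product end of the path. On that distance, the blind forecast of 2.15 Å for C8-C4 at the transition state came out 0.03 Å too short, which counts as a hit.

How far the electrons have moved at this point is read from bond orders; the bond orders are of Wiberg's kind, in the IAO basis and the charges are IAO charges, at B3LYP-D3(BJ)/def2-SVP. The new contact carries a bond order of 0.41 for C8-C4 at the transition state, and C8-C4 has covered 40% of the way to its product bond order. Along the carbon chain stand a bond order of 1.26 for C3-C4, a bond order of 1.38 for C3-C2 and a bond order of 1.38 for C2-C8. As for the course of the change, along the path the bonds change in one stage. Concerning the place of the saddle point on the path, the blind forecast that the transition state would be central does not hold: the transition state is early.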